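`COC(=O)[C:1]1=[C:9](c2ccoc2)[C@@H:7]2O[C@H:4]1[CH:2]=[CH:8]2`

What must happen to the bonds C7-C9 and C4-C1 in `COC(=O)[C:1]1=[C:9](c2ccoc2)[C@@H:7]2O[C@H:4]1[CH:2]=[CH:8]2>>COC(=O)[C:1]#[C:9]c1ccoc1.o1[cH:7][cH:8][cH:2][cH:4]1`, and how high is the barrier of this step?

The step drawn here, read from left to right, is a retro-Diels-Alder loss of an alkyne from a 7-oxanorbornadiene to a furan.

The bonds C7-C9 and C4-C1 have to be broken, and no bond between two previously unconnected atoms has to be made. The reactant is a bicycle of seven ring atoms: a six-membered carbon ring of C1, C9, C7, C8, C2 and C4, in which C7 and C4 are bridged by one oxygen atom. C7 and C4 are the bridgeheads, and each bears one hydrogen atom. C1 and C9 are joined by a double bond, as are C2 and C8. C8 and C2 each bear one hydrogen atom. C1 carries the methyl ester group, attached through its carbonyl carbon. C9 carries a furan ring, bound through a ring carbon that is not adjacent to that ring's oxygen. The ester group and this furan ring are drawn the same on both sides of the arrow. Breaking C7-C9 and C4-C1 separates the molecule into two. C1-C9 rises to a triple bond, C7-C8 rises to a double bond, C2-C4 rises to a double bond, and C8-C2 drops to a single bond. One product is an alkyne, with C1 bearing the methyl ester group and C9 the furan ring. The other is unsubstituted furan, a new five-membered aromatic-drawn ring of C7, C8, C2, C4 and the former bridging oxygen, with one hydrogen atom on each carbon.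

Counted from the reactant at its lowest located minimum: electronic energies, gas phase, geometries from B3LYP-D3(BJ)/def2-SVP throughout. From M06-2X/def2-TZVP to ωB97M-V/def2-TZVP this step's barrier goes from 40.1 kcal/mol to 44.0 kcal/mol: by +3.9 kcal/mol. Among the 153 steps of its class computed alike the median move is +3.8 kcal/mol; between +3.4 kcal/mol and +4.3 kcal/mol lie eight of ten: this step lies inside that span. What to allow for on a next step of this class computed alike: 0.5 kcal/mol around the barrier at M06-2X/def2-TZVP with the class's median added, as in eight of ten or more of these steps. This step's own sum, 43.9 kcal/mol, misses its barrier at ωB97M-V/def2-TZVP by 0.1 kcal/mol: within the allowance.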